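Reading off `COC(=O)[c:8]1[n:6][n:4][cH:9][n:3][n:11]1.C[C:1]#[CH:7]>>COC(=O)[C@@:8]12[N:6]=[N:4][C@@H:9]([N:3]=[N:11]1)[C:1](C)=[CH:7]2`: C8-C7 and C9-C1 are the two bonds to make, and no bond breaks outright.

As drawn, from left to right, this step is a Diels-Alder reaction of an azine with an alkyne.

The azine, `COC(=O)[c:8]1[n:6][n:4][cH:9][n:3][n:11]1`, is a six-membered ring of four nitrogens and two carbons, with a methyl ester group on one of the carbons. Its ring atoms run C8, N6, N4, C9, N3, N11, which puts C8 and C9 opposite each other, with a pair of nitrogens on each path between them. The alkyne, `[CH:7]#[C:1]C`, is propyne. At the reacting atoms, C8 carries the ester group and C9 a hydrogen, while C1 carries the methyl group and C7 a hydrogen. The new bonds tie the two molecules into one, the product `COC(=O)[C@:8]12[CH:7]=[C:1](C)[C@H:9]([N:3]=[N:11]1)[N:4]=[N:6]2`. In the ring, C8-N6, C8-N11, N4-C9 and N3-C9 each drops to a single bond, and N6-N4 and N11-N3 each rises to a double bond. C7-C1, a triple bond in the alkyne, is a double bond in the product. The product is a bicycle: C8 and C9 are the bridgeheads, and three two-atom bridges link them, namely N6-N4, N11-N3 and C7-C1.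

The two levels differ in how the energy is computed, not in the structures: the geometries are those of B3LYP-D3(BJ)/def2-SVP; all energies are electronic energies in the gas phase; reaction energies are differences between the separate, relaxed molecules of the two sides.

For this step the calculation gives a reaction energy of -43.9 kcal/mol at B3LYP-D3(BJ)/def2-SVP and of -39.5 kcal/mol at B3LYP-D3(BJ)/def2-TZVP: the reaction energy shifts by +4.4 kcal/mol.

In this class, with 182 steps counted, shifts run from +4.1 kcal/mol to +6.1 kcal/mol in eight cases of ten, with a median of +5.2 kcal/mol; this step, one of those counted, lies inside that span.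

As to a further step of the class, the reaction energy at B3LYP-D3(BJ)/def2-TZVP is estimated as the one at B3LYP-D3(BJ)/def2-SVP plus 5.2 kcal/mol, allowing 1.1 kcal/mol, that span's farthest reach from its median; the margin tells how well the one level can stand in for the other in this class, not how accurate either is.

Applied to this step, the rule turns -43.9 kcal/mol into -38.7 kcal/mol (plus 5.2 kcal/mol); at B3LYP-D3(BJ)/def2-TZVP the calculation gives -39.5 kcal/mol, a gap of 0.8 kcal/mol, inside the margin; without the median shift the two values lie 4.4 kcal/mol apart.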